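`CCc1c([C:5](CC)=[O:4])nnc2nccn12.[RuH2:6]<-1<-2(<-[C-]#[O+])<-[P](CC[NH:1]1CC[P]2(C)C)(C)C`

The hydride H6 and a second hydride sit next to the metal Ru6 in this step: `CCc1c([C:5](CC)=[O:4])nnc2nccn12.[RuH2:6]<-1<-2(<-[C-]#[O+])<-[P](CC[NH:1]1CC[P]2(C)C)(C)C>>CCc1c([C@H:5](CC)[O-:4])nnc2nccn12.[RuH+:6]<-1<-2(<-[P](CC[NH:1]1CC[P]2(C)C)(C)C)<-[C-]#[O+]`. In the starting complex Ru6 carries carbon monoxide and an amine pincer with two dimethylphosphino arms. The source of both geometries and energies is OrbMol v2, which is a neural network potential. The partner is a ketone, in which C5 bears O4, an ethyl group and a fused nitrogen ring system. The change drawn is a hydride transfer from ruthenium to a carbonyl carbon, which gives an ion pair. In the drawing C5-H6 forms while Ru6-H6 breaks. At the start the two drawn molecules make up one complex.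

The forecaster had the drawing, the kind of step, the method and a note on the starting form, and no number. The forecaster reasoned that each hydride pushed strongly against its partner, which left H6 weakly held and very hydridic. It judged that the phosphines and the amine added further electron density, which carbon monoxide offset only partly. It reasoned that the electron-poor fused nitrogen ring made C5 a good acceptor, and that this lowered the barrier more than the crowding by the ethyl group raised it. It expected H1 on N1 to hold the developing alkoxide at O4, and it took this hydrogen bond as the main stabilizer at the transition state and at the end. It judged that a ring nitrogen near O4 added some repulsion, while the ring also spread the negative charge, but the latter was a mistake, as in the alkoxide the saturated C5 blocks conjugation with O4 and leaves the ring only an inductive pull. It therefore expected a modest barrier and an end slightly above the start, as the strong carbon-hydrogen bond and the tight hydrogen bond nearly paid for the separated charge. From a mildly uphill step the forecaster inferred a saddle point near the middle or slightly early, with C5-H6 still long and Ru6-H6 stretched only modestly, though it was a mistake to infer an early saddle on that ground, as by the Hammond postulate an uphill step points to a later one.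

In the calculation, C5-H6 is 1.68 Å at the saddle, and at the saddle point Ru6-H6 measures 1.76 Å. On C5-H6 at the saddle the forecaster said 1.55 Å, which is 0.13 Å too short; for Ru6-H6 at the transition state the forecast came to 1.85 Å, 0.09 Å too long. At the saddle point O4···H1 reads 1.78 Å, and at the transition state N1-H1 reads 1.03 Å. H1 stays on N1, and at the end it holds O4 in an ion pair, and its own move was not followed. At the end H6 still bridges to Ru6, though the drawing shows no bond. No bond lengths are given for the start and the end, as too few were checked. OrbMol v2 was fitted to ωB97M-V/def2-TZVPD, and a small network taught at this level on like steps corrected its electronic energies. Zero-point energy is left out of the electronic energies, and a hydrogen moves in this step. The zero is the starting minimum, with gas-phase electronic energy. The step passes through a saddle point 5.4 kcal/mol above the start. The barrier is counted from a single arrangement and conformer of the partners, and a lower one may exist. For the barrier the guess was 9.0 kcal/mol, 3.6 kcal/mol too high. The end lies 2.4 kcal/mol below the start, and the path carries a return barrier of 7.8 kcal/mol. For end minus start the forecast was 4.0 kcal/mol, 6.4 kcal/mol too high. This is a single step of the cycle, from a complex taken as already formed.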